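I start with the drawing. The step as written is `COC(=O)[C:1]1=[C:3](c2ccccc2F)[CH2:6][C:2](=[O:9])[CH2:7]1>>COC(=O)[C:1]([C:3](c1ccccc1F)=[CH2:6])=[CH2:7].[C-:2]#[O+:9]`. On the left I count a ring of five atoms: C1, C3, C6, C2, C7. C2 is the carbonyl carbon and carries O9. Its two ring neighbours are the methylene carbons C6 and C7. C3 is joined to C6 and carries a phenyl ring with fluorine beside the point of attachment. C1 is joined to C7 and carries the methyl ester group. C3-C1 is drawn as the double bond of the ring.

Now I write down what has to change. C6-C2 breaks. C7-C2 breaks. That takes C2 and O9 out of the ring as one small molecule. The two methylene carbons stay behind as open ends. C6-C3 rises to a double bond, C1-C7 rises to a double bond, C2-O9 rises to a triple bond, and C3-C1 drops to a single bond.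

The step drawn here, read from left to right, is a cheletropic loss of carbon monoxide from a cyclic ketone to a diene.

That gives me my questions. How high is the saddle point of this step? How far does that number differ from one level to another? What does the dispersion term do to it? What reaction energy belongs to each level?

I fix the structures next. The saddle point and the minima on both sides are optimised at B3LYP-D3(BJ)/def2-SVP. B3LYP/6-31G(d) and B3LYP/def2-SVP enter as single points on those geometries. What follows is electronic energy at B3LYP-D3(BJ)/def2-SVP in the gas phase wherever nothing else is named, with each barrier counted from the reactant at its lowest located minimum.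

I take the shifts before the barriers, beginning with the change of basis set. In electronic energy in the gas phase, the change from B3LYP-D3(BJ)/def2-SVP to B3LYP/6-31G(d)//B3LYP-D3(BJ)/def2-SVP moves the barrier, counted from the reactant at its lowest located minimum, by 0.5 kcal/mol, which counts as about the same (this shift includes the effect of dropping the dispersion correction). Now I turn to the dispersion term. At B3LYP-D3(BJ)/def2-SVP, in electronic energy, the D3(BJ) dispersion term lowers the barrier, counted from the reactant at its lowest located minimum, by 1.1 kcal/mol.

Now I write the barriers themselves, level by level. With the saddle point and the minima on both sides kept as optimised at B3LYP-D3(BJ)/def2-SVP, the barrier in electronic energy above the reactant at its lowest located minimum in the gas phase comes to 56.0 kcal/mol at B3LYP-D3(BJ)/def2-SVP, 55.5 kcal/mol at B3LYP/6-31G(d) and 57.1 kcal/mol at B3LYP/def2-SVP.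

One end of the path remains: the diene `C=C(C(=C)c1ccccc1F)C(=O)OC` and `[C-]#[O+]`, apart from each other, against the ring. I begin with the level of the optimisation and note a 33.8 kcal/mol reaction energy in electronic energy between the separate, relaxed molecules of the two sides at B3LYP-D3(BJ)/def2-SVP in the gas phase. The next single point gives a 30.3 kcal/mol reaction energy in electronic energy between the separate, relaxed molecules of the two sides at B3LYP/6-31G(d)//B3LYP-D3(BJ)/def2-SVP in the gas phase. The remaining single point gives a 30.8 kcal/mol reaction energy in electronic energy between the separate, relaxed molecules of the two sides at B3LYP/def2-SVP//B3LYP-D3(BJ)/def2-SVP in the gas phase. Outside that comparison, ωB97M-V/def2-TZVP, which benchmarks usually find more accurate, gives this step a reaction energy of +27.5 kcal/mol on the same geometries.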